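At what point on its path does the saddle point of the step `[BH3-:1][NH3+:6].COC[C:5](c1ccc(Br)cc1)=[O:7]>>[BH2:1][NH2:6].COC[C@H:5](c1ccc(Br)cc1)[OH:7]` lie, and how does that compare with the other steps of its class?

H6-O7 and H1-C5 have to be made, and H6-N6 and B1-H1 have to be broken. On the left stand `[BH3-][NH3+]`, which is ammonia borane, and `COC[C:5](=[O:7])c1ccc(Br)cc1`, a ketone with C5 as its carbonyl carbon and O7 as its carbonyl oxygen. On the right stand `BN`, which is aminoborane, and `COC[C@@H](O)c1ccc(Br)cc1`, a secondary alcohol. As drawn, from left to right, this step is a transfer of two hydrogens from an amine borane to a carbonyl group.

Both hydrogens that travel start on the amine borane. H6 sits on N6, the atom drawn with the formal positive charge, and H1 sits on B1, the atom drawn with the formal negative charge. B1 and N6 are joined to each other, and each carries two further hydrogens that stay in place. Neither atom bears a carbon group, so the amine borane side of the step has only hydrogens as substituents.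

The ketone side is the substituted one. C5 bears a para-bromophenyl ring, attached directly, with the bromine opposite C5 across that ring. C5 also bears a methoxymethyl group, which places an ether oxygen on the carbon next to C5. O7 is bonded to C5 alone in the ketone.

H6 travels from N6 to O7: the H6-N6 bond breaks and the H6-O7 bond forms, giving the hydroxyl group of the alcohol. H1 travels from B1 to C5: the B1-H1 bond breaks and the H1-C5 bond forms. C5-O7 drops to a single bond. C5 now carries four different substituents, namely O7, the former H1, the para-bromophenyl ring and the methoxymethyl group, so it is a stereocentre, and the alcohol is drawn with one configuration there. B1 and N6 stay joined, and the drawing shows a single line between them on both sides of the arrow. Along the path from the saddle point down to both ends, the four bonds named at the outset are the ones to watch.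

How far a bond has come means the share that it has made of its change in Wiberg bond order between the path's two ends; energies are electronic, at B3LYP-D3(BJ)/def2-SVP, in the gas phase, counted from the complex of the two partners. The step has a barrier of 14.9 kcal/mol and a reaction energy of -11.6 kcal/mol. The saddle point in numbers: H6-O7 1.33 Å (bond order 0.32), H1-C5 1.40 Å (bond order 0.41), H6-N6 1.17 Å (bond order 0.58) and B1-H1 1.37 Å (bond order 0.51). The 97 steps of its class, computed alike, have a median of 38% for how far the four forming and breaking bonds have come at the saddle point, and eight of ten lie between 35% and 41%; here it is 39% on the mean: this step lies inside that span. Up to a reaction energy of -15.3 kcal/mol, their median, these steps make up the more downhill half, with saddle points at a median of 38%; the other half at 39%: within a point of each other: in this class the two halves do not part; this step is of the less downhill half. Beside two other classes computed alike, from the most downhill on, each with its median reaction energy and the median of how far the bonds have come at its saddle points: a diimide reduction of an alkene, 222 steps: -71.4 kcal/mol, 21%; this step's class, 97 steps: -15.3 kcal/mol, 38%; a cheletropic loss of sulfur dioxide from a 3-sulfolene to a diene, 408 steps: +1.1 kcal/mol, 54%. On a next step of this step's class allow for 3 points to either side of the class's median: eight of ten or more of its steps lie within that. At the more reliable ωB97M-V/def2-TZVP the median reaction energy for the cheletropic loss of sulfur dioxide from a 3-sulfolene to a diene would be about +14 kcal/mol in place of +1.1 kcal/mol.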